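The groups at the reacting atoms can be read straight off the drawing: `[BH3-:4][NH3+:6].C/[N:3]=[CH:9]/c1ccncc1>>[BH2:4][NH2:6].C[NH:3][CH2:9]c1ccncc1`. On the left stands ammonia borane, `[BH3-:4][NH3+:6]`, a boron and a nitrogen joined by one bond. B4 carries three hydrogens, H4 among them, and a formal minus charge. N6 also carries three hydrogens, H6 among them, and a formal plus charge. So the borane partner has nothing but hydrogens on B4 and N6.

Beside it stands the imine `C/[N:3]=[CH:9]/c1ccncc1`, and here there are real substituents. N3 bears a methyl group and no hydrogen, and it is double-bonded to C9. C9 bears one hydrogen and a pyridine ring. That ring has six atoms, one of them a nitrogen, and its link to the imine carbon sits at the ring position opposite that nitrogen. The ring nitrogen carries no hydrogen and has no label. The bonds to the methyl group and to the pyridine ring stay as they are on both sides of the arrow.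

The step drawn here, read from left to right, is a transfer of two hydrogens from an amine borane to an imine.

Now follow the two named hydrogens across. H6 starts on N6 and ends on N3, while H4 starts on B4 and ends on C9. The nitrogen end of the imine therefore takes its hydrogen from the nitrogen of the borane partner, and the carbon end takes its hydrogen from the boron. H6-N3 forms and H6-N6 breaks. H4-C9 forms and B4-H4 breaks. That makes two bonds formed and two broken in the same step, and C9-N3 drops to a single bond.

The right side of the arrow shows where each atom ends up. The imine has become the secondary amine `C[NH:3][CH2:9]c1ccncc1`. N3 now holds the former H6, the methyl group and C9, and C9 is a methylene carbon holding the former H4, its original hydrogen and the pyridine ring. The other product is aminoborane, `[BH2:4][NH2:6]`. B4 and N6 each hold two hydrogens, the two atoms are still joined, drawn with a single line on both sides, and the formal charges of the left side are gone.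

Energies are electronic, at B3LYP-D3(BJ)/def2-SVP in the gas phase, counted from the complex of the two partners; how far a bond has come means the share made of its change in Wiberg bond order between the path's two ends. 18.5 kcal/mol is the barrier, -19.5 kcal/mol the reaction energy. At the saddle point H6-N3 measures 1.29 Å (bond order 0.44), H4-C9 measures 1.60 Å (bond order 0.28), H6-N6 measures 1.29 Å (bond order 0.46) and B4-H4 measures 1.34 Å (bond order 0.63). At the saddle point the four forming and breaking bonds have come 38% of their way on the mean; its class, 36 steps computed alike, has a median of 38%, with eight of ten from 36% to 41%: this step lies inside that span. Cut in two at their median reaction energy, -19.1 kcal/mol, these steps part so: the more downhill half has its saddle points at a median of 38%, the other half at 38%: in this class the two halves do not part clearly; this step is of the more downhill half. Three classes computed alike, in the order of their median reaction energies, each with that median and with the median of how far the bonds have come at its saddle points: 46 steps of the kind a 1,3-dipolar cycloaddition of a nitrile ylide to an alkyne: -91.5 kcal/mol, 16%; this step's own class, 36 steps: -19.1 kcal/mol, 38%; 210 steps of the kind an electrocyclic ring opening of a cyclobutene: -9.5 kcal/mol, 45%.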